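`CC(C)/[CH:3]=[CH:1]/[O:9][CH2:8][C:4]#[CH:6]`

Look at the reacting atoms and what sits on them: an isopropyl group stands on C3, C1 carries the ether oxygen O9, and O9 is joined to the methylene C8, which is tied to an alkyne whose terminal carbon, C6, bears one hydrogen: `CC(C)/[CH:3]=[CH:1]/[O:9][CH2:8][C:4]#[CH:6]>>CC(C)[C@@H:3]([CH:6]=[C:4]=[CH2:8])[CH:1]=[O:9]`. The step drawn here, read from left to right, is a propargyl Claisen-type [3,3]-sigmatropic rearrangement to an allene. What is the molecule on the left? It is an enol ether with a propargyl group on its oxygen. And on the right? An aldehyde, with C1 as the carbonyl carbon and O9 as its oxygen, and an allene made of C6, C4 and C8, ending in a methylene. Which bonds change? C3-C6 forms and O9-C8 breaks. C1-O9 rises to a double bond, C3-C1 drops to a single bond, and C8-C4 rises to a double bond. C4-C6 is drawn triple on the left and double on the right. What does C3 carry in the product? A hydrogen, the isopropyl group, C1 and C6, and it is drawn as a stereocentre. Reaction energies are differences between the reactant and the product, each at its lowest located minimum; all energies are electronic energies in the gas phase; one set of geometries, optimised at B3LYP-D3(BJ)/def2-SVP, serves both levels. This step's reaction energy reads -19.7 kcal/mol at M06-2X/def2-TZVP and -22.6 kcal/mol at ωB97M-V/def2-TZVP: a shift of -2.9 kcal/mol. Over 197 counted steps of this class, the same change of level shifts the reaction energy by -3.1 kcal/mol in the median, by -3.8 kcal/mol to -2.7 kcal/mol in eight of ten; among those counted, this step lies inside that span. Given a further step of the class, take 3.1 kcal/mol off its reaction energy at M06-2X/def2-TZVP to estimate the one at ωB97M-V/def2-TZVP; 0.7 kcal/mol is the margin, as far as that span reaches from the median; what the margin covers is the shift's spread among the counted steps, not the error of either level. Applied to this step, the rule turns -19.7 kcal/mol into -22.8 kcal/mol (less 3.1 kcal/mol); the calculation at ωB97M-V/def2-TZVP has -22.6 kcal/mol; the difference, 0.2 kcal/mol, is inside the margin.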